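Four bonds change in `C=[CH:5][C@@:7](C)(O)[C:3](C)(C)[CH:6]=O>>C[C:3](C)=[C:7](C)O.C=[CH:5][CH:6]=O`: C6-C5 forms, C7-C5 breaks, C3-C6 breaks and C7-C3 rises to a double bond. Read off the drawing, C5 is the inner carbon of the vinyl group, bonded to C7 in the reactant and to C6 in `C=[CH:5][CH:6]=O`. C6 is the aldehyde carbon, bonded to C3 in the reactant and parted from it in the products. C3 carries two methyl groups, and C7 carries a methyl group and a hydroxyl group, which both keep in `C[C:3](C)=[C:7](C)O`. One molecule becomes two. At the saddle point the reacting atoms C5, C6, C3 and C7 form a ring of four atoms.

The drawing names the changes and gives no cost, and a careful reader asks where any cost comes from. The saddle point and the minima on both sides were optimised at B3LYP-D3(BJ)/def2-SVP in the gas phase, and every other level met below is a single point on those structures. Three things have to be known. How high is the saddle point at the level of the optimisation? What separates the two ends of the path? What do other levels give for the same structures?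

Energies are given in electronic energy at B3LYP-D3(BJ)/def2-SVP in the gas phase, unless something else is named, and a barrier is counted from the minimum at the reactant end of the path. The calculation finds a barrier in electronic energy above the minimum at the reactant end of the path at B3LYP-D3(BJ)/def2-SVP in the gas phase that comes to 59.7 kcal/mol. Between the two ends, the step has a reaction energy in electronic energy between the minima at the two ends of the path at B3LYP-D3(BJ)/def2-SVP in the gas phase that comes to 8.5 kcal/mol.

Can these numbers be taken apart? The next level to ask about leaves out the dispersion term and keeps the basis set. Here the saddle point stands at a barrier in electronic energy above the minimum at the reactant end of the path at B3LYP/def2-SVP//B3LYP-D3(BJ)/def2-SVP in the gas phase that comes to 59.6 kcal/mol. The ends of the path give a reaction energy in electronic energy between the minima at the two ends of the path at B3LYP/def2-SVP//B3LYP-D3(BJ)/def2-SVP in the gas phase that comes to 6.2 kcal/mol. And the dispersion term itself? At B3LYP-D3(BJ)/def2-SVP, in electronic energy, the D3(BJ) dispersion term moves the barrier, counted from the minimum at the reactant end of the path, by 0.1 kcal/mol, which counts as about the same.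

A further level replaces both the functional and the basis set, so the same question has to be put again. Single points on the same structures yield a barrier in electronic energy above the minimum at the reactant end of the path at ωB97M-V/def2-TZVP//B3LYP-D3(BJ)/def2-SVP in the gas phase that comes to 64.9 kcal/mol. For the two ends, this calculation has a reaction energy in electronic energy between the minima at the two ends of the path at ωB97M-V/def2-TZVP//B3LYP-D3(BJ)/def2-SVP in the gas phase that comes to 14.5 kcal/mol. What is the shift against the level of the optimisation? Going from B3LYP-D3(BJ)/def2-SVP to ωB97M-V/def2-TZVP//B3LYP-D3(BJ)/def2-SVP, in electronic energy in the gas phase, raises the barrier, counted from the minimum at the reactant end of the path, by 5.1 kcal/mol.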